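Question: what does "the barrier" mean for the addition of `[CH2:1]=[CH:8]C(N)=O` to `CC[c:2]1[cH:4][cH:9][cH:3]o1`, and which values can it take?

Read the structures as drawn. C2 of the five-membered ring carries an ethyl group and sits next to the ring oxygen. C3 sits on the other side of that oxygen and bears a hydrogen. In the second molecule C8 carries the amide group, while C1 is a plain methylene end. The bonds C2-C1 and C3-C8 form, giving `CC[C@@]12C=C[C@@H](O1)[C@H](C(N)=O)C2`. The reacting atoms form a ring of six atoms at the transition state, which is endo and has the amide carbonyl group s-cis to the C1-C8 double bond.

The forecaster reasoned that the amide group would make the alkene only mildly reactive. It reasoned that the ring would give up its special stabilisation on reacting, and that the ethyl group would enrich the ring somewhat. From this the forecaster expected a middling barrier. The forecaster expected a product somewhat below the reactants, with two new single bonds paid for by two pi bonds and the ring stabilisation.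

A convention comes before any value: unless something else is named, an energy here is an electronic energy at ωB97M-V/def2-TZVP on geometries from B3LYP-D3(BJ)/def2-SVP in the gas phase, and a barrier is counted from the separated molecules. The saddle point then stands for a 17.5 kcal/mol barrier in electronic energy above the separated molecules at ωB97M-V/def2-TZVP//B3LYP-D3(BJ)/def2-SVP in the gas phase. On this height, the blind forecast of 20.0 kcal/mol for the barrier in electronic energy above the separated molecules at ωB97M-V/def2-TZVP//B3LYP-D3(BJ)/def2-SVP in the gas phase came out 2.5 kcal/mol too high. The blind forecast of -12.0 kcal/mol for the reaction energy in electronic energy between the separate, relaxed molecules of the two sides at ωB97M-V/def2-TZVP//B3LYP-D3(BJ)/def2-SVP in the gas phase came out 2.7 kcal/mol too high.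

Now the kind of energy. With vibrations included, going from electronic energy to electronic energy with zero-point energy at B3LYP-D3(BJ)/def2-SVP in the gas phase raises the barrier, counted from the separated molecules, by 1.4 kcal/mol. The enthalpy of activation is the difference in heat content between the transition state and the chosen starting point, thermal terms included. For this step going from electronic energy to enthalpy at B3LYP-D3(BJ)/def2-SVP in the gas phase moves the barrier, counted from the separated molecules, by 0.6 kcal/mol, which counts as about the same. The free energy is next: going from electronic energy to free energy (harmonic, 1 atm) at B3LYP-D3(BJ)/def2-SVP in the gas phase raises the barrier, counted from the separated molecules, by 14.9 kcal/mol. With another treatment of low modes and another standard state, the same saddle point appears as a 30.9 kcal/mol barrier in free energy (low modes after Grimme, 1 M) above the separated molecules at ωB97M-V/def2-TZVP//B3LYP-D3(BJ)/def2-SVP in the gas phase.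

Finally the starting point of the count. The two molecules can form a complex, and from there the calculation finds a 21.4 kcal/mol barrier in electronic energy above the complex of the two partners at ωB97M-V/def2-TZVP//B3LYP-D3(BJ)/def2-SVP in the gas phase. At the level of the geometries, counted from the complex of the two partners the barrier in electronic energy at B3LYP-D3(BJ)/def2-SVP in the gas phase is 5.7 kcal/mol higher than counted from the separated molecules. One caution: in a basis of this size each partner borrows the other's basis functions once the two are close, which lowers the complex and the transition state by a few kcal/mol against the separated molecules (basis-set superposition).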